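`CCC[C@H:7]([CH3:6])[N+:9](C)(C)[O-:8]`

Which of H6-O8, H6-C6 and C7-N9 has to be made and which broken in `CCC[C@H:7]([CH3:6])[N+:9](C)(C)[O-:8]>>CCC[CH:7]=[CH2:6].C[N:9](C)[OH:8]`?

The step drawn here, read from left to right, is a Cope elimination. H6-O8 forms, while H6-C6 and C7-N9 break. The reactant is an amine oxide: N9 carries a positive formal charge and two methyl groups, and O8 on it bears the negative formal charge. N9 is also bonded to C7, a stereocentre with one hydrogen, a propyl chain and the methyl carbon C6, and H6 is one of the three hydrogens of C6. Two neutral molecules come out. In the alkene, C6-C7 rises to a double bond, with C6 now a methylene end and C7 bearing the propyl chain and one hydrogen. In the hydroxylamine, O8 now bears the former H6.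

On geometries from B3LYP-D3(BJ)/def2-SVP throughout: electronic energies in the gas phase, with barriers from the reactant at its lowest located minimum. This step's barrier reads 27.7 kcal/mol at M06-2X/def2-TZVP and 27.0 kcal/mol at ωB97M-V/def2-TZVP, a move by -0.7 kcal/mol. Its class, 58 steps computed alike, has a median of -0.7 kcal/mol for that change, with eight of ten from -1.0 kcal/mol to 0.0 kcal/mol: this step lies inside that span. For a next step of this class computed alike, add the class's median to its barrier at M06-2X/def2-TZVP and allow 0.7 kcal/mol either way for the barrier at ωB97M-V/def2-TZVP: the sum lay that near in eight of ten or more of the steps counted. Taken as it is, this step's barrier at M06-2X/def2-TZVP misses the one at ωB97M-V/def2-TZVP by 0.7 kcal/mol; adding the median gives 27.0 kcal/mol and leaves 0.0 kcal/mol: within the allowance. This step belongs to the 58 steps counted.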